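The benzyl member is drawn as `c1ccc(C[C@H:5]2[CH:6]=[CH:7][CH2:4]2)cc1>>c1ccc(C/[CH:5]=[CH:6]/[CH:7]=[CH2:4])cc1`, and the trifluoromethoxy member as `FC(F)(F)O[C@@H:5]1[CH:6]=[CH:7][CH2:4]1>>FC(F)(F)O/[CH:5]=[CH:6]/[CH:7]=[CH2:4]`. Taken from left to right as drawn, the one reaction is an electrocyclic ring opening of a cyclobutene and so is the other.

Both members start from a four-membered carbon ring that holds one double bond, and both end in an open-chain diene. On the left-hand side of each reaction, the ring runs from C4 to C5, on to C6 and C7, and back to C4; the double bond lies between C6 and C7, and C4 is a methylene carbon. On the right-hand side, these carbons form a chain in the sequence C5, C6, C7, C4, with C4 as its methylene end. Between the two sides, C5-C4 breaks and the ring opens. C5-C6 rises to a double bond, C7-C4 rises to a double bond, and C6-C7 drops to a single bond. The one group that is changed is the substituent on C5: a benzyl group, joined through its methylene carbon, in the benzyl member, and a trifluoromethoxy group, joined through its oxygen, in the trifluoromethoxy member. On both sides of each reaction the group sits directly on C5, an atom whose bonds change. On the left-hand side, C5 is also one end of the bond that breaks. The phenyl ring of the one group and the trifluoromethyl end of the other lie one atom beyond that link.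

Right-hand side less left-hand side, taken between the reactant and the product, each at its lowest located minimum: that is either member's reaction energy; the four numbers rest on the structures optimised in the gas phase; what is compared throughout is the electronic reaction energy at B3LYP-D3(BJ)/def2-SVP; lower means further towards the negative; at 1.0 kcal/mol or less apart, two reaction energies are too close to call. For the reaction energy in the gas phase the calculation returns -12.9 kcal/mol for the benzyl member and -11.5 kcal/mol for the trifluoromethoxy member: a difference of 1.4 kcal/mol, and the benzyl member lies lower. The benzyl member has a reaction energy of -13.7 kcal/mol in a conductor-like polarizable continuum model of acetonitrile, the trifluoromethoxy member one of -11.6 kcal/mol: a difference of 2.1 kcal/mol, and the benzyl member lies lower. The difference, the trifluoromethoxy member's reaction energy less the benzyl member's, is what a formal exchange would cost or give: the trifluoromethoxy member's reaction forwards together with the benzyl member's backwards. From the gas phase to the conductor-like model of acetonitrile, -0.8 kcal/mol is the shift of the benzyl member's reaction energy and -0.1 kcal/mol that of the trifluoromethoxy member's; the difference between the two changes by 0.7 kcal/mol, from +1.4 kcal/mol to +2.1 kcal/mol. The count for this class covers 177 pairs built from 120 reactions: the median shift of a reaction energy is 0.6 kcal/mol in size, the median change of a difference 0.3 kcal/mol; eight in ten differences change by 0.7 kcal/mol or less; 114 pairs can be ranked in the gas phase, and in the conductor-like model of acetonitrile the ranking is unchanged in 107, reversed in none and lost, as too close, in 7; this pair was itself counted. For one more pair from the class, the difference in the conductor-like model of acetonitrile can be put equal to the one in the gas phase, a rule that is off by 0.7 kcal/mol or less eight times out of ten; of the 114 ranked pairs the ranking survives in 107; for a single reaction energy the median shift is 0.6 kcal/mol, two times the difference's 0.3 kcal/mol or more; the 0.7 kcal/mol reflects how the differences scatter, not how accurate the continuum model is. Carried over unchanged, this pair's difference would be off by 0.7 kcal/mol, within the 0.7 kcal/mol allowed; the ranking is the same both times: the benzyl member lies lower in the gas phase and in the conductor-like model of acetonitrile.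

How often such an estimate holds was counted on some computed cases of the class; for further cases it may hold less often.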